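Do the two new bonds of this ring close in step, or does one of them get there first? The reaction as drawn is `C=C/[CH:4]=[N+:2](/C)[CH2-:1].COC[N:5]=[CH2:8]>>C=C[C@H:4]1[N:2](C)[CH2:1][N:5](COC)[CH2:8]1`. As drawn, from left to right, this step is a 1,3-dipolar cycloaddition of an azomethine ylide to an imine. Partner A is `C=C/[CH:4]=[N+:2](\[CH2-:1])C`, which bears C1, N2 and C4, and partner B is `[CH2:8]=[N:5]COC`, which bears N5 and C8.

Start with the atoms that have to move. Partner A carries a formal plus charge on N2 and a formal minus charge on the methylene carbon C1. N2 also holds a methyl group, and C4 holds a vinyl group. In partner B, the nitrogen N5 holds a methoxymethyl group, and C8 is a bare methylene end. Two bonds form: C4-C8 joins carbon to carbon, and C1-N5 joins carbon to nitrogen. C8-N5 drops to a single bond, and so does N2-C4. The product is a five-membered ring with two nitrogens in it.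

That leaves some plain questions from the drawing. What does the saddle point look like? Which way does charge run between the partners? And what does the whole thing cost?

The transition state has an endo shape, with C4-C8 at 2.30 Å and C1-N5 at 2.22 Å at the transition state. In the product, those contacts finish as a C4-C8 distance of 1.54 Å at the product end of the path and a C1-N5 distance of 1.45 Å.

For a measure of progress, bond orders are Wiberg bond orders in the IAO basis and charges are IAO charges, at B3LYP-D3(BJ)/def2-SVP. The saddle structure has a C4-C8 bond order of 0.34 at the transition state and a C1-N5 bond order of 0.30. Among the bonds already present, the same structure has a C8-N5 bond order of 1.58 and an N2-C1 bond order of 1.40. On average the two forming bonds stand at 30% of their change in bond order. That settles the opening question: at the transition state, C4-C8 and C1-N5 are about equally far along. Along the path C4-C8 and C1-N5 change together. The saddle point is early, and the path has a single stage.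

Now the direction of electron flow. Partner A has given up 0.19 e of charge at the transition state, and partner B has taken up 0.19 e of charge at the transition state. On the orbital side, the gap from the HOMO of partner B to the LUMO of partner A at B3LYP-D3(BJ)/def2-SVP, 6.0 eV, is larger than the gap from the HOMO of partner A to the LUMO of partner B at B3LYP-D3(BJ)/def2-SVP, 3.6 eV.

Then the cost. The level is ωB97M-V/def2-TZVP//B3LYP-D3(BJ)/def2-SVP in the gas phase, the energies are given in electronic energy and a barrier is counted from the complex of the two partners, unless something else is named. Bending each partner into shape comes at a price, and the electronic distortion energy of partner A at B3LYP-D3(BJ)/def2-SVP in the gas phase, 11.4 kcal/mol, is larger than that of partner B, 6.3 kcal/mol. Once bent, the partners meet with an electronic interaction energy of -21.5 kcal/mol between the two distorted partners at the transition state at B3LYP-D3(BJ)/def2-SVP in the gas phase. The step itself has a 4.8 kcal/mol barrier in electronic energy above the complex of the two partners at ωB97M-V/def2-TZVP//B3LYP-D3(BJ)/def2-SVP in the gas phase. The ring closes with a reaction energy of -53.6 kcal/mol in electronic energy between the minima at the two ends of the path at ωB97M-V/def2-TZVP//B3LYP-D3(BJ)/def2-SVP in the gas phase.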